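On seeing `[c:7]1(cc(-c2ccccc2)oc(=O)c1Sc1ccccc1)[O-:4].C([CH2:1][Br:3])=C>>c1(-c2ccccc2)oc(c([c:7](c1)[O:4][CH2:1]C=C)Sc1ccccc1)=O.[Br-:3]`, the forecaster judged O4 a weak nucleophile. The change drawn is a substitution of halide by an aryloxide. Let us stay with the drawing for a moment before anything else goes on the board. The substrate is built on a six-membered ring with a ring oxygen, a carbonyl carbon, and carbons bearing the phenyl and phenylsulfanyl groups. O4 sits on C7 and carries the formal negative charge. C1 is the methylene carbon of the allyl bromide, bonded to Br3 and to the vinyl group. Across the drawn step O4-C1 forms and C1-Br3 breaks, and the bromine appears as an anion.

Now we return to how the forecaster reasoned. The forecaster reasoned that the negative charge on O4 was spread through the ring into the lactone carbonyl. It reasoned that the sulfur substituent and the conjugated ring would stabilise that charge further. The forecaster judged that the anion would resemble that of a fairly strong vinylogous acid. To the forecaster, such an anion should have only a modest affinity for carbon beyond that of bromide. It expected charge to concentrate again on O4 and Br3 in the transition structure, at a cost in delocalisation energy. The forecaster thought the allylic π system should stabilise the transition state and lower the barrier. The forecaster concluded with one free energy barrier from these competing terms. The forecaster reasoned that a near thermoneutral step with a weak nucleophile should have a transition state central to slightly late. It guessed a stretched C1-Br3 and a forming O4-C1 to match.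

Now we open the calculation. A neural network potential named OrbMol v2 supplied both geometries and energies. Values are gas-phase free energy (298 K and 1 atm, low modes treated after Grimme), counted from the two partners' complex, unless noted. We ask how high the barrier stands. The calculation gives a barrier of 20.1 kcal/mol. The blind forecast of 15.0 kcal/mol for the barrier ended up 5.1 kcal/mol too low. The path began from one starting conformer.

Next we look at the bond that breaks. We write down C1-Br3 measuring 1.98 Å at the start of the path and, beside it, C1-Br3 measuring 2.51 Å in the transition state. The forecast of 2.40 Å for C1-Br3 proved 0.11 Å too short. Around C1 the computed structure shows an angle O4-C1-Br3 of 167° at the transition state. The charges and the Wiberg bond orders are those of GFN2-xTB. In the same structure we find C1-Br3 with a bond order of 0.45 at the saddle point, O4-C1 with a bond order of 0.33 and C7-O4 with a bond order of 1.42. The substrate has given up charge at the saddle point, and the allyl bromide has taken up charge at the transition state.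

One bond remains to be measured on our board, the new one. The computation returns O4-C1 at 1.44 Å at the path's end, and beside it O4-C1 measuring 2.00 Å at the transition state. The forecast of 2.02 Å for O4-C1 lay 0.02 Å too long. The potential mimics ωB97M-V in def2-TZVPD.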